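How far along its path does the saddle point of this step lie, and where does that put it among steps of its own kind?

Let us begin with what sits on and next to the reacting atoms in `C[Si:2](C)(C)[CH2:3][C:6](C=O)=[O:1]>>C[Si:2](C)(C)[O:1][C:6](C=O)=[CH2:3]`. Take the reactant atom by atom. Si2 carries three methyl groups, and these stay on it from one side of the arrow to the other. Its fourth bond goes to C3, a methylene carbon with two hydrogens. C3 is bonded in turn to C6, a ketone carbon, whose double bond runs to O1. The remaining substituent on C6 is a formyl group. The reactant thus holds two carbonyl groups on neighbouring carbons, and the methylene carbon that bears the silicon stands next to the ketone end of that pair.

As drawn, from left to right, this step is a 1,3-shift of a silyl group from carbon to oxygen.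

Now follow the atoms through the step. The chain in the reactant runs Si2, C3, C6, O1. C3 and O1 are both attached to C6, and the silicon travels between these two atoms that share a neighbour. Si2-C3 breaks and Si2-O1 forms: one bond forms and one breaks. The trimethylsilyl group arrives on O1 with its three methyl groups in place.

The two remaining bonds of the chain change as well, as the drawing shows. C3-C6 rises to a double bond, and C6-O1 drops to a single bond. In the product, C3 is a terminal methylene carbon, with its two hydrogens in place, doubly bonded to C6. O1 now links C6 to Si2, and the product is a silyl enol ether. The formyl group keeps its drawn bonds and stands on C6 on both sides of the arrow. In the product, C6 therefore bears three things: the methylene carbon C3, the oxygen O1 with its silyl group, and the formyl group. No hydrogen moves, nothing enters and nothing leaves: reactant and product are isomers.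

At B3LYP-D3(BJ)/def2-SVP in the gas phase: electronic energies, counted from the minimum at the reactant end of the path; a bond's progress is the share made of its change in Wiberg bond order between the path's two ends. 37.1 kcal/mol is the barrier, -11.3 kcal/mol the reaction energy. The saddle point in numbers: Si2-O1 2.05 Å (bond order 0.36) and Si2-C3 2.31 Å (bond order 0.34). At the saddle point the two forming and breaking bonds have come 52% of their way on the mean; its class, 171 steps computed alike, has a median of 54%, with eight of ten from 52% to 55%: this step lies at the lower edge of that span, within a point of its end. Up to a reaction energy of -7.8 kcal/mol, their median, these steps make up the more downhill half, with saddle points at a median of 53%; the other half at 55%: in this class the bonds have come less far at the saddle points of the more downhill steps; this step is of the more downhill half. Three classes, computed alike and ordered by their median reaction energies, each with that median and, behind it, the median of how far the bonds have come at its saddle points: 78 steps of the kind a Diels-Alder reaction with an alkyne as the dienophile: -54.9 kcal/mol, 29%; 53 steps of the kind a [2+2] cycloaddition of a ketene with an alkene to a cyclobutanone: -28.4 kcal/mol, 41%; this step's own class, 171 steps: -7.8 kcal/mol, 54%. A next step of this step's class has 2 points to allow for around the class's median: eight of ten or more of its steps keep within that; less far the more downhill that next step is.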